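`O=[c:8]1[o:2][n:4][c:3](-[c:7]2ccccn2)[o:5]1>>O=[C:8]=[O:2].c1cc[c:7]([N:4]=[C:3]=[O:5])nc1`

`O=[c:8]1[o:2][n:4][c:3](-[c:7]2ccccc2Cl)[o:5]1>>O=[C:8]=[O:2].Clc1cccc[c:7]1[N:4]=[C:3]=[O:5]`

The two reactions shown share their class: either one, taken from left to right as drawn, is a loss of carbon dioxide from a dioxazolone to an isocyanate (the Lossen type).

The 2-pyridyl member and the 2-chlorophenyl member both have a single molecule with a five-membered ring on the left-hand side. Around that ring lie C8, O2, N4, C3 and O5, and C8 also bears a carbonyl oxygen outside the ring. The right-hand side of each member holds two molecules: carbon dioxide, made up of C8, O2 and the carbonyl oxygen, and an isocyanate, in which N4 is bonded to C3 and C3 to O5. In both members C7-N4 is the new bond, while C7-C3, N4-O2 and C8-O5 break, and the ring is gone. C3-O5 rises to a double bond, and O2-C8 rises to a double bond. The one group that is changed is attached through C7, itself an atom whose bonds change: this group sits on C3 on the left-hand side and on N4 on the right-hand side. In the 2-pyridyl member, C7 belongs to a pyridine ring, and the ring nitrogen is bonded directly to C7. In the 2-chlorophenyl member, C7 belongs to a benzene ring, and the chlorine stands on the ring carbon next to C7.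

The four numbers rest on the structures optimised at B3LYP-D3(BJ)/def2-SVP, on which the harmonic frequencies are computed at the same level; which member has the lower, that is the more negative, reaction energy is said only for differences above 1.0 kcal/mol; a reaction energy is, for both members, the difference between the separate, relaxed molecules of the two sides, left-hand side subtracted from right-hand side; what is compared throughout is the reaction energy at B3LYP-D3(BJ)/def2-SVP in the gas phase; each free energy is that of ideal gases at 1 atm and 298.15 K; two product molecules have more free motion than the one reactant had, and only the free energy counts that gain of entropy. In electronic energy the reaction energy of the 2-pyridyl member is -47.1 kcal/mol and that of the 2-chlorophenyl member -46.0 kcal/mol; the difference comes to 1.1 kcal/mol, and the lower value belongs to the 2-pyridyl member. For the reaction energy in free energy the calculation returns -60.8 kcal/mol for the 2-pyridyl member and -59.5 kcal/mol for the 2-chlorophenyl member: the 2-pyridyl member is lower in reaction energy by 1.3 kcal/mol. The difference, the 2-chlorophenyl member's reaction energy less the 2-pyridyl member's, is what a formal exchange would cost or give: the 2-chlorophenyl member's reaction forwards together with the 2-pyridyl member's backwards. The 2-pyridyl member's reaction energy shifts by -13.7 kcal/mol between electronic energy and free energy; the 2-chlorophenyl member's shifts by -13.5 kcal/mol; that takes the difference from +1.1 kcal/mol to +1.3 kcal/mol: a change of 0.2 kcal/mol. From 190 reactions of this class 269 pairs were formed and counted: a reaction energy shifts by 14.1 kcal/mol in the median, a difference by 0.3 kcal/mol (sizes only); eight in ten differences change by 0.6 kcal/mol at most; a lower member can be named in electronic energy in 104 pairs: in free energy the same member is lower in 93, the other in none, and the call is too close in 11; that count includes this pair. On a further pair from this class, the difference in electronic energy is kept as the estimate in free energy, with 0.6 kcal/mol either way covering eight cases out of ten; the ranking is kept in 93 of 104 ranked pairs; single reaction energies are shifted at least twice as much, 14.1 kcal/mol against 0.3 kcal/mol in the median; what is measured is the change of the kind of energy, not the error of the harmonic treatment. For this pair the rule is off by 0.2 kcal/mol, a miss within the 0.6 kcal/mol that covers eight pairs in ten; in electronic energy as in free energy, the lower reaction energy belongs to the 2-pyridyl member.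

How often such an estimate holds was counted on some computed cases of the class; for further cases it may hold less often.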